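The (trimethylsilyl)methyl member: `C[Si](C)(C)C[C:1]1=[CH:9][C:6](=O)[C@@H:2]1C>>C[Si](C)(C)C/[C:1](=[CH:2]/C)[CH:9]=[C:6]=O`. The pentafluorophenyl member: `C[C@@H:2]1[C:6](=O)[CH:9]=[C:1]1c1c(F)c(F)c(F)c(F)c1F>>C/[CH:2]=[C:1](/c1c(F)c(F)c(F)c(F)c1F)[CH:9]=[C:6]=O`. One class holds both reactions shown: taken from left to right as drawn, either one is an electrocyclic ring opening of a cyclobutenone to a vinylketene.

Both members share one set of reacting atoms. On the left-hand side of each stands a four-membered carbon ring of C1, C9, C6 and C2, with a double bond between C9 and C1, a carbonyl group at C6 and a methyl group at C2. On the right-hand side of each stands an open chain in which C2, with its methyl group, is joined to C1, C1 to C9 and C9 to C6, and the carbonyl oxygen on C6 closes the chain as the end of a ketene unit. The bond C6-C2 breaks, and the ring is gone. C1-C2 rises to a double bond, C6-C9 rises to a double bond, and C9-C1 drops to a single bond. No atom gains a new neighbour. The one group that changes is the substituent on C1. In the (trimethylsilyl)methyl member, C1 carries a methylene carbon, and that carbon carries a silicon atom with three methyl groups. In the pentafluorophenyl member, C1 carries a carbon of a six-carbon ring with five fluorine atoms. On both sides the group sits directly on C1, itself an end of C1-C2 and of C9-C1. C2, one end of the broken bond, is its neighbouring atom's position, and C9 stands between C1 and C6, the other end.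

For both members the reaction energy is taken between the reactant and the product, each at its lowest located minimum, right-hand side less left-hand side; reaction energies are ranked with their signs, the more negative being the lower, and not ranked at 1.0 kcal/mol or less apart; structures are not part of the comparison: reactants and products are the gas-phase ones in both media; what is compared throughout is the electronic reaction energy at B3LYP-D3(BJ)/def2-SVP. The (trimethylsilyl)methyl member has a reaction energy of 1.4 kcal/mol in the gas phase, the pentafluorophenyl member one of 0.5 kcal/mol, 0.9 kcal/mol from each other: no lower member is named. The (trimethylsilyl)methyl member's reaction energy in a conductor-like polarizable continuum model of toluene amounts to 3.2 kcal/mol, the pentafluorophenyl member's to 1.2 kcal/mol; the pentafluorophenyl member's reaction energy is the lower of the two, by 2.0 kcal/mol. Run the pentafluorophenyl member's reaction forwards and the (trimethylsilyl)methyl member's backwards, on paper: the energy of that exchange is the pentafluorophenyl member's reaction energy less the (trimethylsilyl)methyl member's. As the medium changes, the (trimethylsilyl)methyl member's reaction energy shifts by +1.8 kcal/mol, the pentafluorophenyl member's by +0.7 kcal/mol; the difference was -0.9 kcal/mol and becomes -2.0 kcal/mol: a change of 1.1 kcal/mol. The count for this class covers 275 pairs built from 256 reactions: this change of medium shifts a reaction energy by 1.0 kcal/mol and the difference within a pair by 0.3 kcal/mol, median sizes; in eight pairs out of ten the difference changes by at most 0.5 kcal/mol; ranking is possible in the gas phase for 198 pairs: in the conductor-like model of toluene the ranking comes out the same in 188, opposite in none, too close to call in 10; this pair is one of the pairs counted for the class. For a pair of the class that was not counted, the difference in the gas phase serves as the estimate in the conductor-like model of toluene, to within 0.5 kcal/mol eight times out of ten; of the 198 ranked pairs the ranking survives in 188; a difference changes by 0.3 kcal/mol in the median, a reaction energy on its own shifts by 1.0 kcal/mol: at least twice as much; whether the continuum model is right in itself, these counts do not say. For this pair the rule is off by 1.1 kcal/mol, a miss outside the 0.5 kcal/mol that covers eight pairs in ten; no ranking can be given in the gas phase; in the conductor-like model of toluene the pentafluorophenyl member is the lower.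

How often such an estimate holds was counted on some computed cases of the class; for further cases it may hold less often.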